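Do the two new bonds of this step grow at one pace, or does one of them run ahead? The step in question is `C1C[N+:8]([O-:2])=[CH:9]C1.CCN(C)[C:1]#[N:7]>>CCN(C)[C:1]1=[N:7][C@H:9]2CCC[N:8]2[O:2]1`. The step drawn here, read from left to right, is a 1,3-dipolar cycloaddition of a nitrone to a cyano group. Here partner A is `[O-:2][N+:8]1=[CH:9]CCC1`, which bears O2, N8 and C9, and partner B is `CCN(C)[C:1]#[N:7]`, which bears C1 and N7.

Start with what the drawing settles. Two bonds have to form, C9-N7 and O2-C1. The C9-N8 double bond drops to a single bond, and the triple bond N7-C1 drops to a double bond. C1 carries a nitrogen bearing a methyl and an ethyl group, while C9 carries one hydrogen and belongs, with N8, to a five-membered ring. The drawing stays silent on the pace: does C1 take up O2 as readily as N7 takes up C9?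

To answer that, the geometry of the transition state has to be known. The optimised structure has lengths of 2.08 Å for C9-N7 and 1.96 Å for O2-C1 at the transition state. Distances between different pairs of atoms say little about progress, and bond orders are needed as well. Here the bond orders are of Wiberg's kind, in the IAO basis and the charges are IAO charges, at B3LYP-D3(BJ)/def2-SVP. The bond order of C9-N7 at the transition state, 0.36, and that of O2-C1, 0.36, are about the same. C9-N7 has covered 35% of the way to its product bond order at the transition state, and O2-C1 has covered 36% of the way to its product bond order. What of the whole path? Along the path C9-N7 and O2-C1 change together. And the position of this structure between the two ends? This is an early transition state, and on average the two forming bonds stand at 36% of their change in bond order at the transition state.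

And the bonds that must lose order? The same structure has a bond order of 1.38 for C9-N8 and a bond order of 2.29 for N7-C1.

Does electron density move between the partners on the way up? Partner A has given up 0.10 e of charge at the transition state, and partner B has taken up 0.10 e of charge at the transition state.

Energies come next, and for them the setting, unless another is named: electronic energy, ωB97M-V/def2-TZVP//B3LYP-D3(BJ)/def2-SVP, the gas phase, with a barrier measured from the complex of the two partners. What does it cost to bend each partner into shape? The electronic distortion energy of partner B at B3LYP-D3(BJ)/def2-SVP in the gas phase, 11.3 kcal/mol, is smaller than that of partner A, 17.1 kcal/mol. Set against that cost is an electronic interaction energy of -24.7 kcal/mol between the two distorted partners at the transition state at B3LYP-D3(BJ)/def2-SVP in the gas phase.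

How high is the step, then? The calculation gives a barrier that comes to 17.0 kcal/mol in electronic energy above the complex of the two partners at ωB97M-V/def2-TZVP//B3LYP-D3(BJ)/def2-SVP in the gas phase. Where does it end? The path closes with a reaction energy of -28.0 kcal/mol in electronic energy between the minima at the two ends of the path at ωB97M-V/def2-TZVP//B3LYP-D3(BJ)/def2-SVP in the gas phase.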